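`O=[C:3]=[CH:6]F.CC(C)=[C:1]=[O:8]`

No bond has to be broken in this reaction, and two have to be made: C6-C1 forms and C3-O8 forms, while C6-C3 drops to a single bond and C1-O8 drops to a single bond. One of the two molecules is fluoroketene, `O=[C:3]=[CH:6]F`. Its central carbon is C3, which carries a doubly bonded oxygen atom and is doubly bonded to C6 on the other side. C6 is the end carbon and bears one fluorine atom and one hydrogen atom. The other molecule is dimethylketene, `CC(C)=[C:1]=[O:8]`. Its central carbon is C1, doubly bonded to O8 on one side and to an unlabelled end carbon on the other, and that end carbon bears two methyl groups.

The product is `CC(C)=[C:1]1[C@H:6](F)[C:3](=O)[O:8]1`. It holds a four-membered ring. Going round that ring one meets C1, C6, C3 and O8, with O8 joined back to C1. O8, the terminal atom of dimethylketene, is now the ring oxygen, with C1 and C3 on either side of it, and C6 is the ring atom opposite O8. C3 keeps its unlabelled oxygen atom outside the ring, so C3 is the carbonyl carbon of a cyclic ester. The fluorine atom and the hydrogen atom stay on C6, which stands between C3 and C1 and is drawn with a defined configuration. The two methyl groups stay on their own carbon, which lies outside the ring and is doubly bonded to C1, so that C1 carries an isopropylidene group. Every atom of the two starting molecules appears in the product.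

As drawn, this reaction is a [2+2] cycloaddition of two ketenes to a 4-alkylidene beta-lactone (the diketene type); a card of that class is counted over 44 such reactions that we have computed ourselves, each with a path that joins its two ends; all of them pair ketene or a monosubstituted ketene with a disubstituted ketene, come from parent structures in which the group on the end carbon of one ketene and the second group, beside methyl, on the end carbon of the other are varied, and have 8 to 10 non-hydrogen atoms in all. Energies are electronic energies at ωB97M-V/def2-TZVP//B3LYP-D3(BJ)/def2-SVP in the gas phase; a barrier counts from the separated molecules. The card's barriers have a median of 15.7 kcal/mol; eight of ten lie between 9.5 kcal/mol and 20.2 kcal/mol. The card's test on itself: each member is left out in turn and given the median of the others; the mean absolute error is 3.5 kcal/mol, and 43% of the estimates lie within two kcal/mol. For this reaction the estimate, the median of the other members, is 15.9 kcal/mol. The calculation gives a barrier of 14.1 kcal/mol. Among the card's barriers this one lies inside the span that holds eight of ten. The estimate is 1.8 kcal/mol too high; this miss is smaller than the card's mean error, 3.5 kcal/mol. At the saddle point, for C6-C1 eight of ten of the card's reactions have 1.63 Å to 2.05 Å, the card estimates 1.91 Å, and the calculation gives 2.05 Å; for C3-O8 eight of ten of the card's reactions have 2.18 Å to 2.51 Å, the card estimates 2.42 Å, and the calculation gives 2.18 Å. The saddle point is early, judged by how far the bond changes have come.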